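Right, one step, two molecules. I start with the drawing: `C=CC[N:5]=[N+:6]=[N-:2].Fc1ccccc1[C:3]#[CH:9]>>C=CC[n:5]1[n:6][n:2][cH:9][c:3]1-c1ccccc1F`

On the left stand two molecules. The azide carries an allyl group, and that group sits on N5. N5 is bonded to N6, N6 is bonded to N2, and N2 is the open end of the chain. The formal charges sit on N6, plus, and on N2, minus. In the alkyne, C3 carries the fluorophenyl ring. The fluorine stands on the ring carbon next to the one joined to C3. C9 carries a hydrogen. So the two ends of the azide differ, and the two ends of the alkyne differ.

As drawn, from left to right, this step is a 1,3-dipolar cycloaddition of an azide to an alkyne.

On the right, N5 is joined to C3 and N2 is joined to C9. So two bonds form: N5-C3 and N2-C9. The drawn ring has five atoms: N5, N6, N2, C9 and C3. The azide chain supplies three of them, and the alkyne supplies C3 and C9 as the other two. The allyl group on N5 and the fluorophenyl ring on C3 stand on neighbouring ring atoms. C3-C9 is a triple bond on the left and a ring bond on the right. N5-N6 and N6-N2 belong to that ring as well. The double bond of the allyl group is drawn alike on both sides, and so is the fluorine.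

Now I want numbers for the path. I fix my terms. The setting, unless another is named: electronic energy, B3LYP-D3(BJ)/def2-SVP, the gas phase, with a barrier measured from the complex of the two partners. By bond order is meant the Wiberg bond order in the IAO basis.

I follow the path from the left side to the right side. Where does the transition state lie? 29% of the stretch of the path in which the bonds change lies before the transition state. I look at N5-C3 and N2-C9 there. The point at 29% of the stretch of the path in which the bonds change has an electronic energy at B3LYP-D3(BJ)/def2-SVP in the gas phase of 19.3 kcal/mol above the complex of the two partners, with 2.22 Å for N5-C3 (bond order 0.25), 2.14 Å for N2-C9 (0.33).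

How far have the two forming bonds come at that place? The two forming bonds have made 22% of their change in bond order at the transition state, on average: by that measure (under 40% early, over 60% late) it is early; where it lies on the way, in per cent of the stretch, is another measure.

How high is the barrier? The calculation finds a barrier that comes to 19.3 kcal/mol in electronic energy above the complex of the two partners at B3LYP-D3(BJ)/def2-SVP in the gas phase. Right beside it stands a barrier that comes to 23.1 kcal/mol in electronic energy above the complex of the two partners at ωB97M-V/def2-TZVP//B3LYP-D3(BJ)/def2-SVP in the gas phase.

The path has a single stage.

I turn to N5-C3 and N2-C9 once more. The point at 98% of the stretch of the path in which the bonds change has an electronic energy at B3LYP-D3(BJ)/def2-SVP in the gas phase of 55.0 kcal/mol below the complex of the two partners, with 1.46 Å for N5-C3 (bond order 1.15), 1.40 Å for N2-C9 (1.29).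

The path goes on beyond the point at 98% of that stretch: the energy there is still 12.1 kcal/mol above the minimum at the product end of the path. The step has a -67.1 kcal/mol reaction energy in electronic energy between the minima at the two ends of the path at B3LYP-D3(BJ)/def2-SVP in the gas phase.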